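`CCO[C:5]1=[CH:4][CH:3]=[CH:1][C:8](C)(C)[S:2]1>>CCO[C:5](/[CH:4]=[CH:3]\[CH:1]=[C:8](C)C)=[S:2]`

`C[C:8]1(C)[CH:1]=[CH:3][CH:4]=[C:5](c2cccnc2)[S:2]1>>C[C:8](C)=[CH:1]/[CH:3]=[CH:4]\[C:5](c1cccnc1)=[S:2]`

One class holds both reactions shown: taken from left to right as drawn, either one is a six-electron ring opening of a 2H-thiopyran, in which the bond from sulfur to the saturated ring carbon breaks, to an open-chain thiocarbonyl compound with a cis middle double bond.

One swap separates the two structures: the ethoxy member has an ethoxy group on C5, bonded through its oxygen, where the 3-pyridyl member has a 3-pyridyl group, bonded through a ring carbon. Everything else in the drawings is shared, so the bond changes get told once for both reactions.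

Left-hand side of each: a six-membered ring with one sulfur in it. Its atoms in ring order are S2, C5, C4, C3, C1 and C8, and the saturated C8 carries two methyl groups. Right-hand side of each: an open chain in the order S2, C5, C4, C3, C1, C8, with sulfur at one end and the two methyl groups at the other.

S2-C8 breaks and the ring is gone. S2-C5 rises to a double bond, C3-C4 rises to a double bond, and C8-C1 rises to a double bond. C1-C3 drops to a single bond, and C4-C5 drops to a single bond.

Where the varied group sits: directly on an atom whose bonds change, on both sides. On the left-hand side, C5 is a ring carbon and a direct neighbour of S2, one end of the bond that breaks. On the right-hand side, C5 is the thiocarbonyl carbon of the chain.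

Both reaction energies are defined alike: the difference between the reactant and the product, each at its lowest located minimum, with the left-hand side subtracted; which member has the lower, that is the more negative, reaction energy is said only for differences above 1.0 kcal/mol; the same structures, those optimised at B3LYP-D3(BJ)/def2-SVP, are used at both levels; neither the kind of energy nor the medium changes: each number is an electronic reaction energy in the gas phase.

Taken at B3LYP-D3(BJ)/def2-SVP, the reaction energy is -1.3 kcal/mol in the ethoxy member's case and 13.5 kcal/mol in the 3-pyridyl member's; the ethoxy member's reaction energy is the lower of the two, by 14.8 kcal/mol.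

At B3LYP-D3(BJ)/def2-TZVP, -0.9 kcal/mol is computed as the reaction energy of the ethoxy member, 13.2 kcal/mol as that of the 3-pyridyl member; the ethoxy member's reaction energy is the lower of the two, by 14.1 kcal/mol.

The difference, the 3-pyridyl member's reaction energy less the ethoxy member's, is what a formal exchange would cost or give: the 3-pyridyl member's reaction forwards together with the ethoxy member's backwards.

Putting B3LYP-D3(BJ)/def2-TZVP in place of B3LYP-D3(BJ)/def2-SVP shifts the ethoxy member's reaction energy by +0.4 kcal/mol and the 3-pyridyl member's by -0.3 kcal/mol; that takes the difference from +14.8 kcal/mol to +14.1 kcal/mol: a change of 0.7 kcal/mol.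

The count for this class covers 263 pairs built from 242 reactions: the median shift of a reaction energy is 0.6 kcal/mol in size, the median change of a difference 0.4 kcal/mol; eight in ten differences change by 0.7 kcal/mol or less; for the 222 pairs that can be ranked at B3LYP-D3(BJ)/def2-SVP, the ranking at B3LYP-D3(BJ)/def2-TZVP is the same in 216, reversed in none and too close to call in 6; this pair was itself counted.

For a pair of the class that was not counted, estimate the difference at B3LYP-D3(BJ)/def2-TZVP by the one at B3LYP-D3(BJ)/def2-SVP; eight times out of ten the two lie within 0.7 kcal/mol; in 216 of the 222 ranked pairs the lower member stays the same; one reaction energy alone shifts by 0.6 kcal/mol in the median, more than the 0.4 kcal/mol of a difference but short of double; agreement between the two settings is counted; the accuracy of either level is a separate matter.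

In this pair the difference changes by 0.7 kcal/mol, within the rule's 0.7 kcal/mol; at B3LYP-D3(BJ)/def2-SVP as at B3LYP-D3(BJ)/def2-TZVP, the lower reaction energy belongs to the ethoxy member.

How often such an estimate holds was counted on some computed cases of the class; for further cases it may hold less often.

B3LYP-D3(BJ)/def2-TZVP puts the reaction energies too low: on the same geometries ωB97M-V/def2-TZVP gives +5.5 kcal/mol for the ethoxy member and +20.1 kcal/mol for the 3-pyridyl member. In electronic energy the step for the ethoxy member is therefore uphill, not downhill.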